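`Cl/[CH:6]=[CH:7]/[CH:9]=[CH2:3].O=C/[CH:5]=[CH:4]/C(F)(F)F`

Look at the bonds that have to change. C3-C4 forms and C6-C5 forms, and these two new bonds join the diene `C=C/C=C/Cl` to the alkene `O=C/C=C/C(F)(F)F`. Follow the labels in `Cl/[CH:6]=[CH:7]/[CH:9]=[CH2:3].O=C/[CH:5]=[CH:4]/C(F)(F)F>>O=C[C@H:5]1[C@H:6](Cl)[CH:7]=[CH:9][CH2:3][C@@H:4]1C(F)(F)F`. C3 is the methylene end of the diene, and C6 is the end that bears the chlorine. C4 carries the trifluoromethyl group, and C5 carries the aldehyde group. What happens to the double bonds as drawn? C3-C9 drops to a single bond, C7-C6 drops to a single bond, and C4-C5 drops to a single bond, while C9-C7 rises to a double bond. The product `O=C[C@H]1[C@H](Cl)C=CC[C@@H]1C(F)(F)F` is a cyclohexene.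

What does the saddle point look like? The reacting atoms form a ring of six atoms there, the diene is s-cis, and the approach is exo. The saddle point and the minima on both sides were optimised at B3LYP-D3(BJ)/def2-SVP; every other level in this case is a single point on those structures.

Now you can put the questions. How high is the barrier at the level of the geometries? What does a change of level do to that number? Before any energy, fix the convention: unless something else is named, an energy here is an electronic energy at B3LYP-D3(BJ)/def2-SVP in the gas phase, and a barrier is counted from the separated molecules.

Take the shifts before the barriers themselves. For the first change of level, set against B3LYP-D3(BJ)/def2-SVP, PBE0-D3(BJ)/def2-TZVP//B3LYP-D3(BJ)/def2-SVP raises the barrier, counted from the separated molecules, by 3.2 kcal/mol, both in electronic energy in the gas phase. For the second, set against B3LYP-D3(BJ)/def2-SVP, ωB97M-V/def2-TZVP//B3LYP-D3(BJ)/def2-SVP raises the barrier, counted from the separated molecules, by 8.3 kcal/mol, both in electronic energy in the gas phase.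

And the barriers, in the same order of levels? You start with a 5.7 kcal/mol barrier in electronic energy above the separated molecules at B3LYP-D3(BJ)/def2-SVP in the gas phase. Next you have an 8.9 kcal/mol barrier in electronic energy above the separated molecules at PBE0-D3(BJ)/def2-TZVP//B3LYP-D3(BJ)/def2-SVP in the gas phase. The third entry is a 14.0 kcal/mol barrier in electronic energy above the separated molecules at ωB97M-V/def2-TZVP//B3LYP-D3(BJ)/def2-SVP in the gas phase.

What about the energy of the whole step? The calculation gives a -47.0 kcal/mol reaction energy in electronic energy between the separate, relaxed molecules of the two sides at B3LYP-D3(BJ)/def2-SVP in the gas phase. Beside it stands a -48.5 kcal/mol reaction energy in electronic energy between the separate, relaxed molecules of the two sides at PBE0-D3(BJ)/def2-TZVP//B3LYP-D3(BJ)/def2-SVP in the gas phase. The third value is a -48.0 kcal/mol reaction energy in electronic energy between the separate, relaxed molecules of the two sides at ωB97M-V/def2-TZVP//B3LYP-D3(BJ)/def2-SVP in the gas phase.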